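The question is this: how high is the barrier of the step `O=[C:5]1[CH2:9][C@@:1](c2cc(F)cc(F)c2)(C(F)(F)F)[O:2]1>>O=[C:5]=[CH2:9].Fc1cc(F)cc([C:1](C(F)(F)F)=[O:2])c1`, and how does that number depend on the level of theory?

The lactone as drawn is a four-membered ring. C1 carries an aryl ring with two fluorine atoms and a trifluoromethyl group, and it is bonded to O2 and C9. C5 is the carbonyl carbon, bonded to O2 and C9, and C9 is a methylene group. Two bonds break, C9-C1 and O2-C5, while C9-C5 rises to a double bond and C1-O2 rises to a double bond. As drawn, from left to right, this step is a [2+2] cycloreversion of a beta-lactone to a ketene and a carbonyl compound.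

The forecaster reasoned that positive charge developing at C1 would be poorly supported by the trifluoromethyl group. It reasoned that the fluorinated ring would be a weak donor as well. The forecaster expected the trifluoromethyl ketone to be a weak carbonyl and the ketene to be a high-energy species. It reasoned that both would raise the energy of the products. The forecaster judged that the energy released on opening the ring would be offset by forming them.

What follows is electronic energy at ωB97M-V/def2-TZVP on geometries from B3LYP-D3(BJ)/def2-SVP in the gas phase wherever nothing else is named, with each barrier counted from the reactant at its lowest located minimum. The calculation finds a barrier of 57.6 kcal/mol in electronic energy above the reactant at its lowest located minimum at ωB97M-V/def2-TZVP//B3LYP-D3(BJ)/def2-SVP in the gas phase. Turning to the height of the climb, the blind forecast of 41.0 kcal/mol for the barrier in electronic energy above the reactant at its lowest located minimum at ωB97M-V/def2-TZVP//B3LYP-D3(BJ)/def2-SVP in the gas phase was 16.6 kcal/mol too low.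

The same geometries can be taken through other levels of theory. On the geometries optimised at B3LYP-D3(BJ)/def2-SVP, the saddle point's and those of the minima on both sides, the barrier in electronic energy above the reactant at its lowest located minimum in the gas phase comes to 53.1 kcal/mol at B3LYP-D3(BJ)/def2-SVP, 53.2 kcal/mol at B3LYP/6-31G(d), 52.2 kcal/mol at B3LYP-D3(BJ)/6-31G(d), 59.2 kcal/mol at ωB97X-D/def2-TZVP and 57.6 kcal/mol at ωB97M-V/def2-TZVP. Measured from the geometry's own level, in electronic energy in the gas phase, the change from B3LYP-D3(BJ)/def2-SVP to B3LYP/6-31G(d)//B3LYP-D3(BJ)/def2-SVP moves the barrier, counted from the reactant at its lowest located minimum, by 0.1 kcal/mol, which counts as about the same. Next, in electronic energy in the gas phase, the change from B3LYP-D3(BJ)/def2-SVP to B3LYP-D3(BJ)/6-31G(d)//B3LYP-D3(BJ)/def2-SVP moves the barrier, counted from the reactant at its lowest located minimum, by 0.9 kcal/mol, which counts as about the same. Finally, in electronic energy in the gas phase, the change from B3LYP-D3(BJ)/def2-SVP to ωB97X-D/def2-TZVP//B3LYP-D3(BJ)/def2-SVP raises the barrier, counted from the reactant at its lowest located minimum, by 6.1 kcal/mol.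

The last question is where the step leads. The path shows a reaction energy of 25.6 kcal/mol in electronic energy between the minima at the two ends of the path at B3LYP-D3(BJ)/def2-SVP in the gas phase. The path also has a reaction energy of 28.8 kcal/mol in electronic energy between the minima at the two ends of the path at ωB97M-V/def2-TZVP//B3LYP-D3(BJ)/def2-SVP in the gas phase. The fragments reach a reaction energy of 32.7 kcal/mol in electronic energy between the separate, relaxed molecules of the two sides at ωB97M-V/def2-TZVP//B3LYP-D3(BJ)/def2-SVP in the gas phase. The blind forecast of 9.0 kcal/mol for the reaction energy in electronic energy between the separate, relaxed molecules of the two sides at ωB97M-V/def2-TZVP//B3LYP-D3(BJ)/def2-SVP in the gas phase was 23.7 kcal/mol too low.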